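`c1cncc([C:1]#[C:4][CH2:3][O:5][CH:7]=[CH2:8])c1`

Six atoms carry the whole change: C1, C4, C3, O5, C7 and C8 form a ring of six atoms at the saddle point. In the reactant `c1cncc([C:1]#[C:4][CH2:3][O:5][CH:7]=[CH2:8])c1` they stand in an open chain. The alkyne carbon C1 bears the pyridyl group and is triply bonded to C4. C4 holds the methylene carbon C3, C3 is bonded to the ether oxygen O5, and O5 carries the vinyl group made of C7 and the terminal methylene C8. The two ends of this chain are C1 and C8. The product `c1cncc([C:1]([CH2:8][CH:7]=[O:5])=[C:4]=[CH2:3])c1` has these ends joined: C8-C1 forms, and O5-C3 breaks. The four bonds between them change their order. C7-O5 rises to a double bond and gives the aldehyde group. C8-C7 drops to a single bond. C3-C4 rises to a double bond. The triple bond C4-C1 drops to a double bond, so C1, C4 and C3 become an allene unit whose inner end C1 keeps the pyridyl group and now carries the new side chain as well. The pyridine ring itself takes no part in the list of changing bonds.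

The saddle point and the minima on both sides of it were optimised at B3LYP-D3(BJ)/def2-SVP in the gas phase; every other level enters as a single point on those geometries. Two questions are open. How high does the saddle point lie above the reactant? And how far does that number depend on the level at which it is evaluated? For what comes next, energies are given in electronic energy at B3LYP-D3(BJ)/def2-SVP in the gas phase, unless something else is named, and a barrier is counted from the reactant at its lowest located minimum. For this step the optimisation level yields a barrier of 29.5 kcal/mol in electronic energy above the reactant at its lowest located minimum at B3LYP-D3(BJ)/def2-SVP in the gas phase. With the triple-zeta basis set under the same functional the result is a barrier of 28.0 kcal/mol in electronic energy above the reactant at its lowest located minimum at B3LYP-D3(BJ)/def2-TZVP//B3LYP-D3(BJ)/def2-SVP in the gas phase. The next level in the series gives a barrier of 31.8 kcal/mol in electronic energy above the reactant at its lowest located minimum at PBE0-D3(BJ)/def2-SVP//B3LYP-D3(BJ)/def2-SVP in the gas phase. Then comes a barrier of 35.9 kcal/mol in electronic energy above the reactant at its lowest located minimum at M06-2X/def2-TZVP//B3LYP-D3(BJ)/def2-SVP in the gas phase. The series of barriers closes with a barrier of 33.7 kcal/mol in electronic energy above the reactant at its lowest located minimum at ωB97X-D/6-311+G(d,p)//B3LYP-D3(BJ)/def2-SVP in the gas phase.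

The energy of the allenyl aldehyde relative to the ether is a separate quantity. At the geometry's own level the calculation finds a reaction energy in electronic energy between the separate, relaxed molecules of the two sides at B3LYP-D3(BJ)/def2-SVP in the gas phase that comes to -21.4 kcal/mol. The single points then supply a reaction energy in electronic energy between the separate, relaxed molecules of the two sides at B3LYP-D3(BJ)/def2-TZVP//B3LYP-D3(BJ)/def2-SVP in the gas phase that comes to -20.5 kcal/mol. Next stands a reaction energy in electronic energy between the separate, relaxed molecules of the two sides at PBE0-D3(BJ)/def2-SVP//B3LYP-D3(BJ)/def2-SVP in the gas phase that comes to -22.2 kcal/mol. It is succeeded by a reaction energy in electronic energy between the separate, relaxed molecules of the two sides at M06-2X/def2-TZVP//B3LYP-D3(BJ)/def2-SVP in the gas phase that comes to -17.0 kcal/mol. The remaining entry is a reaction energy in electronic energy between the separate, relaxed molecules of the two sides at ωB97X-D/6-311+G(d,p)//B3LYP-D3(BJ)/def2-SVP in the gas phase that comes to -22.2 kcal/mol.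

What remains is the shift of each barrier against the level of the geometries, taken in the same order. Set against B3LYP-D3(BJ)/def2-SVP, B3LYP-D3(BJ)/def2-TZVP//B3LYP-D3(BJ)/def2-SVP lowers the barrier, counted from the reactant at its lowest located minimum, by 1.5 kcal/mol, both in electronic energy in the gas phase. Set against B3LYP-D3(BJ)/def2-SVP, PBE0-D3(BJ)/def2-SVP//B3LYP-D3(BJ)/def2-SVP raises the barrier, counted from the reactant at its lowest located minimum, by 2.2 kcal/mol, both in electronic energy in the gas phase. Set against B3LYP-D3(BJ)/def2-SVP, M06-2X/def2-TZVP//B3LYP-D3(BJ)/def2-SVP raises the barrier, counted from the reactant at its lowest located minimum, by 6.4 kcal/mol, both in electronic energy in the gas phase. Set against B3LYP-D3(BJ)/def2-SVP, ωB97X-D/6-311+G(d,p)//B3LYP-D3(BJ)/def2-SVP raises the barrier, counted from the reactant at its lowest located minimum, by 4.2 kcal/mol, both in electronic energy in the gas phase.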